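`[CH3:1][c:4]1nn2c(cc(C)[n:8][c:2]2[c:3]1-[c:7]1[n:5]cc(C)c[c:9]1[OH:6])N(CCC)CCC`

You are looking at a pyrazole ring fused to a pyrimidine ring, and a single bond joins C3 of that fused pair to C7 of a pyridine ring. `[CH3:1][c:4]1nn2c(cc(C)[n:8][c:2]2[c:3]1-[c:7]1[n:5]cc(C)c[c:9]1[OH:6])N(CCC)CCC` What moves here? The pyridine ring turns about the bond C3-C7, carrying its hydroxy group and its methyl group with it. The step is the passage of two joined aromatic rings through a common plane. What sits on either side of the axis? Next to the axis, C4 bears a methyl group, C2 belongs to a fused ring, N5 is bare and C9 bears a hydroxy group. Which atoms meet on the way through? In the flat form C2 lines up with N5, and C4 with C9. Now you need the source of the numbers that follow. Both energies and geometries are those of OrbMol v2, a neural network potential.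

The forecaster, working from the drawing and the motion alone, first put the hydroxyl on the C2 side, where its hydrogen could bond to N8, with the bare N5 sitting beside the methyl at little cost. That hydrogen bond and the conjugation both pulled toward flatness, the forecaster reasoned, but the methyl against N5 and the slightly awkward bond geometry seemed likely to leave a modest twist. The flat form named in the motion looked to the forecaster like the opposite arrangement, with the oxygen jammed against the methyl on C4 and N5 facing the N8 side, where lone pairs repel. Reaching it, the forecaster thought, meant breaking the hydrogen bond, a substantial cost already near the perpendicular geometry, and then enduring the crush of oxygen against methyl, with the hydroxyl hydrogen forced away and the rings bending out of plane. The ring-fusion region seemed to the forecaster to offer little relief. The forecaster therefore took this flat form as the top of the path and counted both the lost hydrogen bond and the clash in the barrier.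

Now for the calculation. The potential was trained to match ωB97M-V with def2-TZVPD. How far does the axis turn? The twist about C3-C7 moves from about 55° in the starting form to 0° at the top of the barrier and to about 55° in the final form. The guess of 20° for the twist at the start was about 35° too narrow. The dihedral angle C2-C3-C7-C9 is 180° at the top of the barrier. What happens along the axis itself? At the top of the barrier C3-C7 stands at 1.48 Å; it is 1.47 Å in the starting form and 1.47 Å in the final form. At the top of the barrier the angle C4-C3-C7 comes to 134°; it is 129° in the starting form and 129° in the final form. And at the edges of the rings? On the edge where C2 faces N5, the closest contact at the top of the barrier is N8···N5 at 2.79 Å. At the top of the barrier, where C4 meets C9, H1···O6 is down to 2.43 Å. The zero is the starting minimum, with gas-phase electronic energy. The passage climbs over a 7.8 kcal/mol barrier. One starting conformer stands behind the barrier. The forecast of 19.0 kcal/mol for the barrier turned out 11.2 kcal/mol too high. How do the two ends compare? End minus start comes to 0.1 kcal/mol, and the two count as level. Only this passage was computed, not the one that brings C2 past C9.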